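`Cl/[CH:5]=[CH:8]\[CH:1]=[CH2:3].COC(=O)[C:7](F)=[CH2:9]>>COC(=O)[C@@:7]1(F)[CH2:3][CH:1]=[CH:8][C@H:5](Cl)[CH2:9]1`

`Cl/[CH:5]=[CH:8]\[CH:1]=[CH2:3].COC(=O)[C:7](Br)=[CH2:9]>>COC(=O)[C@@:7]1(Br)[CH2:3][CH:1]=[CH:8][C@H:5](Cl)[CH2:9]1`

One class holds both reactions shown: taken from left to right as drawn, either one is a Diels-Alder reaction.

The fluoro member and the bromo member start from the same diene, a four-carbon chain with chlorine on C5 and a methylene end at C3. In both, the other molecule on the left-hand side is a methyl ester whose alkene runs from C7 to the methylene end C9. The right-hand side of each is one molecule, a six-membered ring built from C3, C1, C8, C5, C9 and C7. It has two bonds that the left-hand side lacks: C3-C7 forms, and C5-C9 forms. No link between atoms is lost, but three double bonds are gone: C3-C1 drops to a single bond, C8-C5 drops to a single bond, and C7-C9 drops to a single bond. C1-C8, single on the left, rises to a double bond. The one group changed from one member to the other is the halogen: fluorine in the fluoro member, bromine in the bromo member. On each side it stands on an atom whose bonds change. On the left that atom is C7, an alkene carbon; on the right it is C7 again, now a ring carbon with C3-C7 and C7-C9 among its bonds.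

Which member has the lower, that is the more negative, reaction energy is said only for differences above 1.0 kcal/mol; structures are not part of the comparison: reactants and products are those optimised at B3LYP-D3(BJ)/def2-SVP for both levels; the four reaction energies are electronic energies, computed for the gas phase; either member's reaction energy is a difference between the separate, relaxed molecules of the two sides: right-hand side less left-hand side. The fluoro member's reaction energy at M06-2X/def2-TZVP amounts to -46.3 kcal/mol, the bromo member's to -47.5 kcal/mol: the bromo member is lower in reaction energy by 1.2 kcal/mol. At ωB97M-V/def2-TZVP the fluoro member shows a reaction energy of -48.9 kcal/mol, the bromo member one of -50.2 kcal/mol; the bromo member's reaction energy is the lower of the two, by 1.3 kcal/mol. On paper, the bromo member's reaction forwards and the fluoro member's backwards add up to an exchange, whose energy is the bromo member's reaction energy less the fluoro member's. From M06-2X/def2-TZVP to ωB97M-V/def2-TZVP, -2.6 kcal/mol is the shift of the fluoro member's reaction energy and -2.7 kcal/mol that of the bromo member's; the difference between the two changes by 0.1 kcal/mol, from -1.2 kcal/mol to -1.3 kcal/mol. The count for this class covers 3,579 pairs built from 3,823 reactions: a reaction energy shifts by 2.6 kcal/mol in the median, a difference by 0.2 kcal/mol (sizes only); eight in ten differences change by 0.4 kcal/mol at most; a lower member can be named at M06-2X/def2-TZVP in 2,149 pairs: at ωB97M-V/def2-TZVP the same member is lower in 2,058, the other in none, and the call is too close in 91; this pair was itself counted. On a further pair from this class, no correction is applied: the difference at M06-2X/def2-TZVP is taken over at ωB97M-V/def2-TZVP, and eight times out of ten that misses by 0.4 kcal/mol or less; the lower member stays the lower in 2,058 of 2,149 pairs that can be ranked; one reaction energy alone shifts by 2.6 kcal/mol in the median, at least double the 0.2 kcal/mol of a difference; the 0.4 kcal/mol reflects how the differences scatter, not how accurate either level is. The rule, applied to this pair, misses by 0.1 kcal/mol, within the 0.4 kcal/mol allowed; the ranking is the same both times: the bromo member lies lower at M06-2X/def2-TZVP and at ωB97M-V/def2-TZVP.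

How often such an estimate holds was counted on some computed cases of the class; for further cases it may hold less often.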